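Question: in `CC(=O)c1ccc([C:7](=[O:9])[CH:6]=[C:5]=[O:3])cc1.[CH:2]#[CH:4]>>CC(=O)c1ccc(-[c:7]2[o:9][cH:2][cH:4][c:5](=[O:3])[cH:6]2)cc1`, where O9-C2 and C5-C4 have to be made and no bond has to be broken outright, what changes at each reacting atom, and what barrier does the step have?

The step drawn here, read from left to right, is a [4+2] cycloaddition of an alpha-oxoketene with an alkyne to a 4H-pyran-4-one.

The four-atom partner is `CC(=O)c1ccc([C:7](=[O:9])[CH:6]=[C:5]=[O:3])cc1`. Its chain starts at C7, which is bonded to the aryl ring and carries O9 as a ketone oxygen. C7 is singly bonded to C6, which bears one hydrogen. C6 is doubly bonded to C5, the ketene carbon, and C5 is doubly bonded to O3. The aryl ring carries an acetyl group para to C7, and that group stands outside the bond changes. The two-atom partner is `[CH:2]#[CH:4]`, ethyne, in which C2 and C4 are joined by a triple bond and each bears one hydrogen. The aryl ring on C7 is the one substituent at the reacting atoms other than hydrogen and the oxygens O9 and O3.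

O9-C2 forms at the oxygen end of the chain, and C5-C4 forms at its ketene end. O9-C7 drops to a single bond. C6-C5 drops to a single bond. C7-C6 rises to a double bond. C2-C4 is a triple bond in ethyne and a double bond in the product.

The product holds a new six-membered ring with one oxygen in it. O9 is now the ring oxygen between C2 and C7, C5 is a ring carbon bearing O3 as a ketone oxygen, and C7 bears the aryl ring.

Both barriers are electronic energies in the gas phase, counted from the separated molecules, on geometries from B3LYP-D3(BJ)/def2-SVP. From B3LYP-D3(BJ)/def2-SVP to B3LYP-D3(BJ)/def2-TZVP this step's barrier goes from 14.6 kcal/mol to 17.8 kcal/mol: by +3.2 kcal/mol. Over 127 steps of the class, computed alike, that change has a median of +3.4 kcal/mol; its middle eight tenths run from +2.9 kcal/mol to +4.1 kcal/mol: this step lies inside that span. In eight of ten or more of these steps the class's median, added to the barrier at B3LYP-D3(BJ)/def2-SVP, gave the barrier at B3LYP-D3(BJ)/def2-TZVP to within 0.7 kcal/mol: on a next step of the class computed alike allow for that much. For this step too the sum came within the allowance: 18.0 kcal/mol, 0.2 kcal/mol from its barrier at B3LYP-D3(BJ)/def2-TZVP; without the median added the miss is 3.2 kcal/mol; this step is one of the 127 steps counted.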